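`CC(C)/[CH:9]=[S+:3]/[O-:7].c1coc([CH:2]=[CH2:5])c1>>CC(C)[C@@H:9]1[S:3][O:7][C@@H:2](c2ccco2)[CH2:5]1`

`CC(C)/[CH:9]=[S+:3]/[O-:7].CN(C)C(=O)[CH:2]=[CH2:5]>>CC(C)[C@H:9]1[S:3][O:7][C@H:2](C(=O)N(C)C)[CH2:5]1`

One class holds both reactions shown: taken from left to right as drawn, either one is a 1,3-dipolar cycloaddition of a sulfine (a thiocarbonyl oxide) to an alkene.

The single change between the two structures is the group on C2: a 2-furyl ring in the 2-furyl member, a dimethylcarbamoyl group in the dimethylcarbamoyl member. The left-hand side of each reaction holds two molecules. One is the same sulfine in both members: C9, which bears an isopropyl group, is doubly bonded to S3, and S3 is bonded to O7, with a formal positive charge on S3 and a formal negative charge on O7. The other is a terminal alkene, with C5 as its methylene end and C2 as the carbon that bears the varied group. The right-hand side of each reaction is one molecule, a saturated five-membered ring that runs C9, S3, O7, C2, C5 and carries no formal charges. Two bonds are new on that side: C9-C5 and O7-C2 form and close the ring. Both C9-S3 and C5-C2 drop to a single bond. The varied group sits directly on C2 on both sides, an atom whose bonds change. On the left-hand side C2 is an alkene carbon; on the right-hand side it is a ring carbon bonded to O7 and C5.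

Right-hand side less left-hand side, taken between the separate, relaxed molecules of the two sides: that is either member's reaction energy; reactants and products keep the structures optimised at B3LYP-D3(BJ)/def2-SVP, at whichever level their energy is computed; neither the kind of energy nor the medium changes: each number is an electronic reaction energy in the gas phase; lower means further towards the negative; at 1.0 kcal/mol or less apart, two reaction energies are too close to call. At M06-2X/def2-TZVP, -33.5 kcal/mol is computed as the reaction energy of the 2-furyl member, -39.1 kcal/mol as that of the dimethylcarbamoyl member: the dimethylcarbamoyl member is lower in reaction energy by 5.6 kcal/mol. At ωB97M-V/def2-TZVP the reaction energy of the 2-furyl member is -33.3 kcal/mol and that of the dimethylcarbamoyl member -38.2 kcal/mol; the difference comes to 4.9 kcal/mol, and the lower value belongs to the dimethylcarbamoyl member. The dimethylcarbamoyl member's reaction energy less the 2-furyl member's equals the energy of an exchange on paper, in which the dimethylcarbamoyl member's reaction runs forwards and the 2-furyl member's backwards. The step from M06-2X/def2-TZVP to ωB97M-V/def2-TZVP changes the reaction energy of the 2-furyl member by +0.2 kcal/mol and that of the dimethylcarbamoyl member by +0.9 kcal/mol; that takes the difference from -5.6 kcal/mol to -4.9 kcal/mol: a change of 0.7 kcal/mol. Within the class (480 counted pairs from 376 reactions), by size, reaction energies shift by 0.6 kcal/mol in the median and differences change by 0.3 kcal/mol; eight in ten differences change by no more than 0.7 kcal/mol; 354 pairs can be ranked at M06-2X/def2-TZVP, and at ωB97M-V/def2-TZVP the ranking is unchanged in 334, reversed in none and lost, as too close, in 20; this pair is part of that count. If the pair is a new one of this class, estimate the difference at ωB97M-V/def2-TZVP by the one at M06-2X/def2-TZVP; eight times out of ten the two lie within 0.7 kcal/mol; of the 354 ranked pairs the ranking survives in 334; for a single reaction energy the median shift is 0.6 kcal/mol, two times the difference's 0.3 kcal/mol or more; the counts compare one setting with the other and give no verdict on either level. Carried over unchanged, this pair's difference would be off by 0.7 kcal/mol, within the 0.7 kcal/mol allowed; the ranking is the same both times: the dimethylcarbamoyl member lies lower at M06-2X/def2-TZVP and at ωB97M-V/def2-TZVP.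

How often such an estimate holds was counted on some computed cases of the class; for further cases it may hold less often.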